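When these two molecules join, does one of the new bonds run ahead of the other, and what does the joining cost?

The step as drawn is `CC1(C)CC(=O)[N-:6]/[N+:5]1=[CH:1]\C.C[N:7]=[CH2:4]>>CC1(C)CC(=O)[N:6]2[N:5]1[C@@H:1](C)[N:7](C)[CH2:4]2`. The step drawn here, read from left to right, is a 1,3-dipolar cycloaddition of an azomethine imine to an imine. Here partner A is `C/[CH:1]=[N+:5]1\[N-:6]C(=O)CC1(C)C`, which bears C1, N5 and N6, and partner B is `[CH2:4]=[N:7]C`, which bears C4 and N7.

What do the drawings show around the reacting atoms? Partner A holds a five-membered ring with a carbonyl group and a carbon carrying two methyl groups. In that ring N5 bears the formal positive charge and N6 the formal negative charge. N6 is bonded to the carbonyl carbon, and N5 to the carbon with the two methyl groups. Outside the ring, N5 is doubly bonded to C1, which carries a methyl group and a hydrogen. In partner B, the methylene end C4 is doubly bonded to N7, which carries a methyl group.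

Which bonds have to change? Two bonds form, C1-N7 and N6-C4. C1-N5 drops to a single bond, and N7-C4 drops to a single bond. The product carries no formal charges and consists of two fused five-membered rings.

How close have the reacting atoms come at the saddle point? The optimised structure has C1-N7 at 2.08 Å and N6-C4 at 2.02 Å at the transition state. At the product end stand a C1-N7 distance of 1.47 Å at the product end of the path and an N6-C4 distance of 1.44 Å.

How much bonding is there at that point? For this question, bond orders are Wiberg bond orders in the IAO basis and charges are IAO charges, at B3LYP-D3(BJ)/def2-SVP. The new bonds show C1-N7 with a bond order of 0.40 at the transition state and N6-C4 with a bond order of 0.45. The two drawn double bonds stand at C1-N5 with a bond order of 1.35 and N7-C4 with a bond order of 1.46.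

Does either new bond hold a lead? C1-N7 has made 41% of its change in bond order, and N6-C4 has made 45% of its change in bond order. N6-C4 and C1-N7 are about equally far along at the transition state, and the structure has a synchronicity of 0.96 at the transition state.

Where between reactants and product does this point lie? On average the two forming bonds stand at 43% of their change in bond order at the transition state, and this is a central transition state.

Does the path pause anywhere on the way? The path runs in one stage, and along the path N6-C4 and C1-N7 change together.

Which partner gives electrons? Partner A has given up 0.09 e of charge at the transition state, and partner B has taken up 0.09 e of charge at the transition state.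

Now the energies. For all that comes next, unless the sentence names something else, read every energy as free energy (low modes after Grimme, 1 atm) at ωB97M-V/def2-TZVP on geometries from B3LYP-D3(BJ)/def2-SVP in the gas phase and every barrier as measured from the separated molecules. The path computed for this step runs through the exo saddle point.

How high is the climb? The calculation gives a 32.4 kcal/mol barrier above the separated molecules, in free energy (low modes after Grimme, 1 atm) at ωB97M-V/def2-TZVP//B3LYP-D3(BJ)/def2-SVP in the gas phase.

What does it cost to bend each partner into shape? In the calculation, the electronic distortion energy of partner A at B3LYP-D3(BJ)/def2-SVP in the gas phase, 21.1 kcal/mol, is larger than that of partner B, 14.3 kcal/mol. In the computed balance, the 21.1 kcal/mol of electronic energy to distort partner A, the 14.3 kcal/mol of electronic energy to distort partner B and the electronic interaction energy of -22.3 kcal/mol between them add up to the barrier of 13.1 kcal/mol in electronic energy above the separated molecules at B3LYP-D3(BJ)/def2-SVP in the gas phase.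

Where does the step end? The calculation closes it with a reaction energy that comes to -12.8 kcal/mol between the separate, relaxed molecules of the two sides, in free energy (low modes after Grimme, 1 atm) at ωB97M-V/def2-TZVP//B3LYP-D3(BJ)/def2-SVP in the gas phase.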